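`[H]/[N:4]=[CH:2]\C.C1[CH2:6][CH:7]1[OH:3]`

Four bonds have to change places. C6-C2 forms and H3-N4 forms, while C7-C6 breaks and O3-H3 breaks. The partners are the imine `[H]/[N:4]=[CH:2]\C` and the cyclopropanol `C1[CH2:6][CH:7]1[OH:3]`; the product is `C[CH:2]([NH2:4])[CH2:6]C[CH:7]=[O:3]`.

What follows from these changes in the drawn structures? C6 and C7 are neighbours in the three-membered ring, so this ring opens. C7-O3 rises to a double bond, which leaves an aldehyde group at C7. C2-N4 drops to a single bond, and N4 ends as an amino group that carries the former H3.

How are the reacting atoms arranged at the saddle point? C2, N4, H3, O3, C7 and C6 form a ring of six atoms there.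

From where is the barrier counted, and in what terms? For all that comes next, barriers are counted from the separated molecules; unless something else is named they are given in electronic energy, in the gas phase, at B3LYP-D3(BJ)/def2-SVP. That level is also the one at which the saddle point and the minima on both sides were optimised; each other level is a single point on those geometries.

How high is the climb at the level of the geometries? The calculation gives a barrier of 18.3 kcal/mol in electronic energy above the separated molecules at B3LYP-D3(BJ)/def2-SVP in the gas phase.

What does the next functional, with its own basis set, make of the same saddle point? The calculation gives a barrier of 28.3 kcal/mol in electronic energy above the separated molecules at M06-2X/def2-TZVP//B3LYP-D3(BJ)/def2-SVP in the gas phase.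

And the third functional? Here the calculation gives a barrier of 27.9 kcal/mol in electronic energy above the separated molecules at ωB97M-V/def2-TZVP//B3LYP-D3(BJ)/def2-SVP in the gas phase.

How much does the number move against the level of the geometries? In the same order of levels, going from B3LYP-D3(BJ)/def2-SVP to M06-2X/def2-TZVP//B3LYP-D3(BJ)/def2-SVP, in electronic energy in the gas phase, raises the barrier, counted from the separated molecules, by 9.9 kcal/mol.

For the remaining level, going from B3LYP-D3(BJ)/def2-SVP to ωB97M-V/def2-TZVP//B3LYP-D3(BJ)/def2-SVP, in electronic energy in the gas phase, raises the barrier, counted from the separated molecules, by 9.6 kcal/mol.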